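Start with the bonds to be made and broken, named by their atom labels, and read them off the step as drawn: `Br[C:2]#[N+:8][O-:6].C[C@H](Br)[CH:5]=[O:1]>>C[C@H](Br)[C@@H:5]1[O:6][N:8]=[C:2](Br)[O:1]1`. As drawn, from left to right, this step is a 1,3-dipolar cycloaddition of a nitrile oxide to a carbonyl group.

Who are the partners? On the left you have the nitrile oxide `[O-:6][N+:8]#[C:2]Br`. Follow its chain from the bromine through C2 and N8 to O6: C2 carries the bromine, C2-N8 is drawn as a triple bond, N8 carries the formal positive charge and O6 the formal negative one. The carbonyl partner is the aldehyde `C[C@H](Br)[CH:5]=[O:1]`. Its aldehyde carbon is C5, which bears one hydrogen and the double bond to O1. Next to C5 stands a stereocentre that carries a methyl group, a hydrogen and a bromine.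

Which bonds are new? Two form. C2-O1 joins the nitrile carbon to the carbonyl oxygen, and O6-C5 joins the oxide oxygen to the carbonyl carbon. And what gives way? C2-N8 is a triple bond on the left and a double bond on the right, and O1-C5 drops to a single bond. As drawn, no bond breaks.

Where do the reacting atoms stand at the saddle point? C2, O1, C5, O6 and N8 form a ring of five atoms there.

The product `C[C@H](Br)[C@@H:5]1[O:6][N:8]=[C:2](Br)[O:1]1` has a new five-membered ring of two oxygens, one nitrogen and two carbons. C2 now bears the bromine, O1 and a double bond to N8. C5 now bears O1, O6, its hydrogen and the bromine-carrying side chain, and it is a new stereocentre as drawn. The formal charges are gone.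

The geometries come from B3LYP-D3(BJ)/def2-SVP; the barriers, electronic energies in the gas phase, count from the separated molecules. This step's barrier reads 14.1 kcal/mol at M06-2X/def2-TZVP and 10.6 kcal/mol at ωB97M-V/def2-TZVP, a move by -3.5 kcal/mol. In its class, 42 steps computed alike, the same change comes to -3.3 kcal/mol in the median and to between -3.6 kcal/mol and -2.8 kcal/mol in eight of ten: this step lies inside that span. In eight of ten or more of these steps the class's median, added to the barrier at M06-2X/def2-TZVP, gave the barrier at ωB97M-V/def2-TZVP to within 0.5 kcal/mol: on a next step of the class computed alike allow for that much. This step's own sum, 10.8 kcal/mol, misses its barrier at ωB97M-V/def2-TZVP by 0.2 kcal/mol: within the allowance; with nothing added the two barriers lie 3.5 kcal/mol apart; this step is one of the 42 steps counted.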